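Student: How close can somebody come to this saddle point who sees only the drawn structures?

Let us begin with what the forecaster could see, and what stayed hidden. It had the two reactants, `C=C(C#[C-:8])[N+:1](C)=[CH2:4]` and `[CH4:5]`, and the single product `C=C(C#[C:8][CH3:5])[N:1](C)[CH3:4]`. It was also told which bonds change, at which level of theory the answer was wanted, and in which medium. It saw no energy, no length and no bond order.

The drawings themselves say a good deal. In the first reactant C8 carries a formal negative charge and N1 a formal positive charge, and N1 is drawn with a double bond to the methylene carbon C4. The second reactant is methane, with H5 on C5. In the product no atom carries a formal charge. Between the two pictures C5-C8 forms, C4-H5 forms and C5-H5 breaks, while C4-N1 drops to a single bond. The reacting atoms make a ring of seven atoms at the transition state.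

Now the reasoning. The forecaster reasoned that the bond of methane to be given up is strong and nonpolar. It thought that C5 has nothing to steady a partial charge while the hydrogen departs. The forecaster judged that the two reacting ends of the charged partner stand apart, and it expected a cyclic arrangement that would be hard to reach. The forecaster held that C8 should be a good carbon nucleophile and that C4 should accept the hydrogen readily, so the barrier would stay short of extreme. It also argued that the separated charges should be steadied through the unsaturated chain between them. On geometry, the forecaster expected C5-H5 to be clearly stretched at the transition state. It expected C5-C8 to be still long there but already interacting. The forecaster thought that breaking and making would be roughly balanced, and from that it guessed the position of the transition state.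

What does the calculation give? The geometry comes before the energies. The saddle point shows lengths of 2.41 Å for C5-C8 and 1.23 Å for C4-H5 and 1.54 Å for C5-H5 at the transition state. For anything beyond lengths a convention is needed: the charges are IAO charges and the bond orders are of Wiberg's kind, in the IAO basis, at B3LYP-D3(BJ)/def2-SVP on the data set's geometries. On how far each bond has come: C5-C8 stands at 32% of its change in bond order at the transition state, and C5-H5 stands at 66% of its change in bond order. For the bond from H5 to the methylene carbon, C4-H5 stands at 66% of its change in bond order. The calculation adds that on average the three forming and breaking bonds stand at 55% of their change in bond order.

Then the energies, which need their own convention: barriers are counted from the separate reactants, each as the data set optimised it on its own; unless something else is named they are given in electronic energy, in the gas phase, at B3LYP-D3/TZVP. The energies are the RGD1 data set's own, at B3LYP-D3/TZVP; the set assigned the saddle point to this reaction with a trained classifier and reports no path followed from it at a DFT level; bond orders and charges are ours, at B3LYP-D3(BJ)/def2-SVP on the data set's geometries. The calculation gives a 43.6 kcal/mol barrier in electronic energy at B3LYP-D3/TZVP in the gas phase (above the separate reactants, each as the data set optimised it on its own). For the balance between the two sides it gives a reaction energy of -75.7 kcal/mol in electronic energy at B3LYP-D3/TZVP in the gas phase (between the molecules of the two sides, each as the data set optimised it on its own). For the way back it gives a 119.3 kcal/mol reverse barrier in electronic energy at B3LYP-D3/TZVP in the gas phase (above the product as the data set optimised it on its own).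

That leaves the verdicts, guess by guess. On the height of the barrier: the blind forecast of 42.0 kcal/mol for the barrier in electronic energy at B3LYP-D3/TZVP in the gas phase (above the separate reactants, each as the data set optimised it on its own) came out 1.6 kcal/mol too low, which counts as a hit. On the new carbon-carbon bond: the blind forecast of 2.25 Å for C5-C8 at the transition state came out 0.16 Å too short. On the bond of methane that is given up: the forecast of 1.38 Å for C5-H5 came out 0.16 Å too short. On where the transition state stands: the blind forecast that the transition state would be central holds: the saddle point is central.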